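Let us put both partners on the board and read what sits where. The first is `C/[CH:1]=[N+:5](/C)[O-:6]`: C1 carries a hydrogen and a methyl group and is double-bonded to N5. N5 bears a methyl group and the formal positive charge, and O6 on N5 bears the formal negative charge. The second is `C[C:7]#[C:3]Br`: a triple bond between C7 and C3, with a methyl group on C7 and the bromine on C3. The product we draw beside them is `C[C@H:1]1[N:5](C)[O:6][C:3](Br)=[C:7]1C`, a ring of five atoms in which O6 is attached to the carbon that holds the bromine, and C1 to the carbon that holds the methyl group.

Now the bookkeeping. C1-C7 forms and O6-C3 forms. C1-N5 drops to a single bond. C7-C3, drawn triple at the start, is drawn double in the product. The formal charges on N5 and O6 are gone in the product as drawn. In the transition state the reacting atoms C1, N5, O6, C3 and C7 make up a ring of five atoms.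

What do we want to know? Where do the atoms of the two new bonds stand at the reactant end of the path, and what is the energy there? Where on the path does the transition state lie, and how high is it? Does the path run through in one go or in parts? How far have the two new bonds come once we are past the top?

We need conventions for this walk: the level is B3LYP-D3(BJ)/def2-SVP in the gas phase and the energies are given in electronic energy, unless something else is named; a barrier is counted from the complex of the two partners. Also, bond orders are Wiberg bond orders in the IAO basis.

We start at the reactant end and look at the two gaps that have to close, the one from C1 across to C7 and the one from O6 across to C3. The calculation finds that at 1% of the stretch of the path in which the bonds change the electronic energy at B3LYP-D3(BJ)/def2-SVP in the gas phase is 8.0 kcal/mol above the complex of the two partners, with C1-C7 at 2.73 Å (bond order 0.05), O6-C3 at 2.52 Å (0.06).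

Next we look for the top. Along this path, the transition state lies at 38% of the stretch of the path in which the bonds change. On its character, judged by how far the bond changes have come, the transition state is early. The height of the saddle point comes out as a barrier in electronic energy above the complex of the two partners at B3LYP-D3(BJ)/def2-SVP in the gas phase that comes to 16.2 kcal/mol. On the same geometries, the second level yields a barrier in electronic energy above the complex of the two partners at ωB97M-V/def2-TZVP//B3LYP-D3(BJ)/def2-SVP in the gas phase that comes to 19.6 kcal/mol.

As for the form of the path, the path has a single stage. For each of the two new bonds we can also mark its midpoint on the path: C1-C7 is half changed at 53% of the stretch of the path in which the bonds change, and O6-C3 is half changed at 57% of that stretch.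

Past these marks, we look again at the same two distances and at the energy relative to where we began, and the computed path shows that at 74% of the stretch of the path in which the bonds change the electronic energy at B3LYP-D3(BJ)/def2-SVP in the gas phase is 5.0 kcal/mol below the complex of the two partners, with C1-C7 at 1.81 Å (bond order 0.77), O6-C3 at 1.75 Å (0.73).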